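I look at the drawing: `C[C:7](C)=[N+:5]=[N-:9].Fc1cccc(C[C:6]#[CH:8])c1>>C[C:7]1(C)[N:5]=[N:9][CH:8]=[C:6]1Cc1cccc(F)c1`. C7 carries two methyl groups and is double-bonded to N5. N5 bears the formal positive charge, and N9, at the end of the chain, bears the formal negative charge. On the other side, C6 carries a methylene group, and that group bears the fluorophenyl ring. C8 carries a hydrogen. As drawn, from left to right, this step is a 1,3-dipolar cycloaddition of a diazo compound to an alkyne. Partner A is `C[C:7](C)=[N+:5]=[N-:9]`, which bears N5, C7 and N9, and partner B is `[CH:8]#[C:6]Cc1cccc(F)c1`, which bears C6 and C8.

Which bonds must change? Two bonds form, C7-C6 and N9-C8, and they close a ring of five atoms. C7-N5 is drawn double on the left and single on the right. C6-C8 is drawn triple on the left and double on the right. N5-N9 is drawn double on both sides.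

Now the saddle point. How long are the new bonds there? The optimised structure has C7-C6 at 2.33 Å and N9-C8 at 2.27 Å at the transition state. Against that I set C7-C6 measuring 1.51 Å at the product end of the path and N9-C8 measuring 1.43 Å. How far have they come? Bond orders are Wiberg bond orders in the IAO basis and charges are IAO charges, at B3LYP-D3(BJ)/def2-SVP. The bond order of C7-C6 at the transition state, 0.27, and that of N9-C8, 0.27, are about the same. On average the two forming bonds stand at 26% of their change in bond order at the transition state. Where does the saddle point lie on the path? The transition state is early. The same structure keeps C7-N5 with a bond order of 1.28 at the transition state, C6-C8 with a bond order of 2.56 and N5-N9 with a bond order of 2.27. Does the path pass through stages? Along the path the bonds change in one stage.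

Which partner gives electrons? Partner A has given up 0.12 e of charge at the transition state, and partner B has taken up 0.12 e of charge at the transition state. Which orbital pair lies closer? The gap from the HOMO of partner B to the LUMO of partner A at B3LYP-D3(BJ)/def2-SVP, 5.8 eV, is larger than the gap from the HOMO of partner A to the LUMO of partner B at B3LYP-D3(BJ)/def2-SVP, 4.8 eV.

Now I turn to the energy. Energies are given in electronic energy at PBE0-D3(BJ)/def2-SVP//B3LYP-D3(BJ)/def2-SVP in the gas phase and a barrier is counted from the complex of the two partners, unless something else is named. How high is the step? Here the calculation gives a barrier of 16.8 kcal/mol at PBE0-D3(BJ)/def2-SVP//B3LYP-D3(BJ)/def2-SVP in the gas phase, in electronic energy, above the complex of the two partners. Where does it end? The computed path ends with a -58.2 kcal/mol reaction energy at PBE0-D3(BJ)/def2-SVP//B3LYP-D3(BJ)/def2-SVP in the gas phase, in electronic energy, between the minima at the two ends of the path.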